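The structures as drawn set the terms of this case. Two azides, `CC(C)(C)[N:8]=[N+:9]=[N-:2]` and `C=CC[N:8]=[N+:9]=[N-:2]`, each meet the same alkyne, `C[C:4]#[C:7]Br`, whose two carbons carry a methyl group on C4 and a bromine on C7. In both reactions N8 forms a bond to C4 and N2 forms a bond to C7. Two bonds form, and the ring that closes has five members: N8, N9, N2, C7 and C4. The products are `C[c:4]1[c:7](Br)[n:2][n:9][n:8]1C(C)(C)C` and `C=CC[n:8]1[n:9][n:2][c:7](Br)[c:4]1C`. The one change is the group on N8, an atom that gains a bond. One member carries tert-butyl there, the other allyl. The tert-butyl group joins N8 through a carbon bearing three methyl groups; the allyl group joins it through a methylene carbon, with the double bond beyond it. In the drawn products the group on N8 and the methyl group on C4 stand on neighbouring ring atoms.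

The forecaster reasoned that the forming N8-C4 bond would decide the comparison. The forecaster assumed that the tert-butyl group would be a slightly stronger donor than the allyl group. It expected the three methyl groups on the carbon attached to N8 to press against the methyl group on C4 at the approach. The forecaster thought the flexible allyl chain could swing clear of that methyl group. The forecaster judged that this penalty should outweigh the donor advantage of the tert-butyl group. It concluded that the allyl member would have the lower barrier, and it guessed a size for the gap.

Energies are given in electronic energy at ωB97M-V/def2-TZVP//B3LYP-D3(BJ)/def2-SVP in the gas phase, unless something else is named, and a barrier is counted from the separated molecules. On the order of the two barriers, the blind forecast that the allyl member would have the lower barrier holds: the barrier in electronic energy above the separated molecules at ωB97M-V/def2-TZVP//B3LYP-D3(BJ)/def2-SVP in the gas phase for the tert-butyl member, 22.8 kcal/mol, is higher than that for the allyl member, 20.6 kcal/mol. The blind forecast of 2.0 kcal/mol for the gap by which the allyl member would lie below the other, both barriers taken in electronic energy above the separated molecules at ωB97M-V/def2-TZVP//B3LYP-D3(BJ)/def2-SVP in the gas phase, came out 0.2 kcal/mol too small, which counts as a hit. In the calculation, the barrier in electronic energy above the separated molecules at ωB97M-V/def2-TZVP//B3LYP-D3(BJ)/def2-SVP in the gas phase of the allyl member lies 2.2 kcal/mol below that of the tert-butyl member.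

The transition states come next, with the reacting atoms in a ring of five. Bond orders are Wiberg bond orders in the IAO basis and charges are IAO charges, at B3LYP-D3(BJ)/def2-SVP. The change was made on N8. The bond to ask about then is N8-C4, the one that joins the changed atom to the methyl-bearing carbon. N8-C4 at the transition state of the tert-butyl member, 2.29 Å, is longer than that bond at the transition state of the allyl member, 2.22 Å. The other forming bond joins the terminal nitrogen to the bromine-bearing carbon. At that bond, N2-C7 at the transition state of the allyl member, 2.21 Å, is longer than that bond at the transition state of the tert-butyl member, 2.12 Å. Within the tert-butyl member, N8-C4 at the transition state of the tert-butyl member, 2.29 Å, is longer than N2-C7, 2.12 Å, and counted as progress, N2-C7 and N8-C4 are about equally far along at the transition state of the tert-butyl member. Within the allyl member, N8-C4 at the transition state of the allyl member, 2.22 Å, and N2-C7, 2.21 Å, are about the same, and counted as progress, N2-C7 and N8-C4 are about equally far along at the transition state of the allyl member. Along the path as a whole, the transition state is early in both members. On the four atoms that take up the new bonds, the two members are about the same in the charge on N8, the charge on N2, the charge on C4 and the charge on C7, all at the transition state.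

At the end of the step, the reaction energy in electronic energy between the separate, relaxed molecules of the two sides at ωB97M-V/def2-TZVP//B3LYP-D3(BJ)/def2-SVP in the gas phase for the tert-butyl member, -74.9 kcal/mol, is higher than that for the allyl member, -78.9 kcal/mol. Beside these stands a second reading of the two barriers: the barrier in electronic energy above the separated molecules at B3LYP-D3(BJ)/def2-SVP in the gas phase for the allyl member, 15.1 kcal/mol, is lower than that for the tert-butyl member, 17.6 kcal/mol.

Does the barrier go along with the N2-C7 distance at the transition state in this pair?

In this pair the lower barrier in electronic energy above the separated molecules at ωB97M-V/def2-TZVP//B3LYP-D3(BJ)/def2-SVP in the gas phase goes with the longer N2-C7 distance at the transition state.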